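`[N-:3]=[N+:1]=[O:6].C[C:2]#[C:7]c1ccccc1Cl`

On the alkyne, C2 carries a methyl group and C7 carries a benzene ring with a chlorine on the ring carbon next to the point of attachment. Neither alkyne carbon bears a hydrogen. On the other partner, O6 is the terminal oxygen, N1 the central nitrogen with a formal positive charge, and N3 the terminal nitrogen with a formal negative charge. The reaction as drawn is `[N-:3]=[N+:1]=[O:6].C[C:2]#[C:7]c1ccccc1Cl>>C[c:2]1[o:6][n:1][n:3][c:7]1-c1ccccc1Cl`. The step drawn here, read from left to right, is a 1,3-dipolar cycloaddition of nitrous oxide to an alkyne. The right side holds one molecule with a ring of five atoms: one oxygen, two adjacent nitrogens and two carbons. Two bonds are new on the product side: O6-C2 joins the oxygen end of nitrous oxide to the carbon with the methyl group, and N3-C7 joins the nitrogen end to the carbon with the chlorinated benzene ring. N1 takes no new bond; it stands in the ring between O6 and N3. No pair of bonded atoms comes apart. C2-C7 is a triple bond on the left and a ring bond on the right, and O6-N1 drops to a single bond. The product is drawn with no formal charges.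

The comparison is of electronic energies in the gas phase; each reaction energy is taken between the separate, relaxed molecules of the two sides; both levels are run on one set of geometries, from B3LYP-D3(BJ)/def2-SVP. This step's reaction energy is -41.3 kcal/mol at M06-2X/def2-TZVP and -45.3 kcal/mol at ωB97M-V/def2-TZVP: the reaction energy shifts by -4.0 kcal/mol. Within the class, over 119 counted steps, shifts run from -3.9 kcal/mol to -3.0 kcal/mol in eight cases of ten, with a median of -3.3 kcal/mol; this step, one of those counted, lies under that span. With a further step of this class in hand, the class's rule gives that step's reaction energy at ωB97M-V/def2-TZVP as the one at M06-2X/def2-TZVP less 3.3 kcal/mol, usually to within 0.6 kcal/mol, as far as that span reaches from the median; such a margin covers the move from one level to the other and says nothing of the error left at the second. Worked on this step, -41.3 kcal/mol less 3.3 kcal/mol makes -44.6 kcal/mol; the calculation at ωB97M-V/def2-TZVP has -45.3 kcal/mol, 0.7 kcal/mol away, outside the margin; if the 3.3 kcal/mol is left out, the gap comes to 4.0 kcal/mol.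

How often such an estimate holds was counted on some computed cases of the class; for further cases it may hold less often.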